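`C[SiH:7](C)[O:4]/[C:8](C(F)(F)F)=[CH:1]\[C:3](C(F)F)=[O:5]>>C[SiH:7](C)[O:5]/[C:3](C(F)F)=[CH:1]\[C:8](C(F)(F)F)=[O:4]`

`C[SiH:7](C)[O:4]/[C:8](C(F)(F)F)=[CH:1]\[C:3](C1CC1)=[O:5]>>C[SiH:7](C)[O:5]/[C:3](C1CC1)=[CH:1]\[C:8](C(F)(F)F)=[O:4]`

As drawn, from left to right, either reaction is a 1,5-shift of a silyl group between the two oxygens of a silyl enol ether of a 1,3-dicarbonyl compound.

One group separates the two structures: C3 carries a difluoromethyl group in the difluoromethyl member and a cyclopropyl group in the cyclopropyl member. Everything else is shared. Each reactant is built on a three-carbon chain, C8, C1 and C3. C8 carries a trifluoromethyl group and O4, and a double bond joins it to C1, which carries one hydrogen. C3 is a ketone carbon, double-bonded to O5. O4 holds the silyl group, whose silicon, Si7, also bears two methyl groups and a hydrogen. So each molecule has a ketone at one end of the chain and a silyl enol ether at the other.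

In both members the O5-Si7 bond forms and the O4-Si7 bond breaks. The chain changes in the same step: C3-C1 rises to a double bond, C1-C8 drops to a single bond, C8-O4 rises to a double bond and O5-C3 drops to a single bond.

The varied group stands on C3, an atom bonded to O5, the oxygen that takes up the silicon. It therefore sits next to a reacting atom, and none of its own bonds is touched as drawn.

Each product is again a silyl enol ether with a ketone beside it, with the two ends exchanged. C8 is now a ketone carbon carrying the trifluoromethyl group, with O4 as its oxygen. O5 holds the silyl group, on C3, which keeps the varied group.

At 1.0 kcal/mol or less a gap counts as too close to call; for either member a barrier is the height above the reactant at its lowest located minimum; the level and the medium stay the same throughout: B3LYP-D3(BJ)/def2-SVP, in the gas phase; both kinds of energy are computed on one set of geometries, optimised at B3LYP-D3(BJ)/def2-SVP, with the harmonic frequencies from there; the free energies are for 298.15 K, each molecule taken as an ideal gas at 1 atm.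

The difluoromethyl member's barrier stands at 11.0 kcal/mol and the cyclopropyl member's at 8.7 kcal/mol in electronic energy, a gap of 2.3 kcal/mol with the cyclopropyl member as the lower.

In free energy one finds a barrier of 12.4 kcal/mol for the difluoromethyl member and of 9.7 kcal/mol for the cyclopropyl member; the cyclopropyl member's is the lower by 2.7 kcal/mol.

Between electronic energy and free energy the two barriers move by +1.4 kcal/mol (the difluoromethyl member) and +1.0 kcal/mol (the cyclopropyl member); taken as the cyclopropyl member's barrier less the difluoromethyl member's, the gap is -2.3 kcal/mol in electronic energy and -2.7 kcal/mol in free energy, a move of 0.4 kcal/mol.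

With 42 pairs of 51 reactions of this class counted, the same change of the kind of energy moves a barrier by 1.2 kcal/mol in the median and a pair's gap by 0.4 kcal/mol, sizes without sign; eight of ten gaps move by 0.6 kcal/mol or less; among the 16 pairs with a called gap in electronic energy the order is the same in free energy for 13, the other way round for none and too close to call for 3; this pair is among those counted.

If a further pair of this class is in question, the gap in electronic energy carries over to free energy as it is, within 0.6 kcal/mol in eight cases of ten; the barriers themselves move at least twice as far: 1.2 kcal/mol in the median against 0.4 kcal/mol; these numbers leave aside how near the harmonic treatment comes to the truth.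

For this pair the gap's move is 0.4 kcal/mol: within the 0.6 kcal/mol that covers eight cases of ten; the pair's order holds: the cyclopropyl member has the lower barrier in electronic energy and in free energy.

How often such an estimate holds was counted on some computed cases of the class; for further cases it may hold less often.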